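`CC[C:5]1=[C:7](Cl)[CH2:4][C:2](=[O:3])[CH2:8]1`

Keep your eye on the bonds C4-C2, C8-C2, C4-C7, C5-C8, C2-O3 and C7-C5, the ones that have to be made and broken in `CC[C:5]1=[C:7](Cl)[CH2:4][C:2](=[O:3])[CH2:8]1>>CC[C:5]([C:7](Cl)=[CH2:4])=[CH2:8].[C-:2]#[O+:3]`. The step drawn here, read from left to right, is a cheletropic loss of carbon monoxide from a cyclic ketone to a diene.

What do you have on the left? A ketone with a ring of five members: walk round it and you meet C2, C4, C7, C5 and C8. C2 is the carbonyl carbon, it carries O3, and its two ring neighbours, C4 and C8, are methylene carbons. The ring also holds a drawn double bond, C7-C5. What sits on that double bond? C7 bears a chlorine atom and C5 bears an ethyl group.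

Which bonds go? C4-C2 and C8-C2 break, and these are the only two ring bonds at the carbonyl carbon, so C2 leaves with O3 as a separate molecule. What becomes of C2-O3? It is a double bond in the ketone and is drawn as a triple bond in carbon monoxide, with a formal negative charge on C2 and a formal positive charge on O3. And the four ring carbons left behind? C4-C7 rises to a double bond, C5-C8 rises to a double bond, and C7-C5 drops to a single bond. You now have an open chain with two methylene ends, C4 and C8, and the ring is gone.

Gas phase, electronic energies, barriers from the reactant at its lowest located minimum; the geometries come from B3LYP-D3(BJ)/def2-SVP. This step's barrier is 55.5 kcal/mol at M06-2X/def2-TZVP and 57.8 kcal/mol at ωB97M-V/def2-TZVP: it moves by +2.3 kcal/mol. In its class, 378 steps computed alike, the same change comes to +2.4 kcal/mol in the median and to between +2.0 kcal/mol and +2.7 kcal/mol in eight of ten: this step lies inside that span. Add the class's median to a barrier at M06-2X/def2-TZVP: in eight of ten or more of these steps the sum lay within 0.4 kcal/mol of the barrier at ωB97M-V/def2-TZVP; on a next step of the class allow for as much. For this step too the sum came within the allowance: 57.9 kcal/mol, 0.1 kcal/mol from its barrier at ωB97M-V/def2-TZVP.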